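The question is which bonds change in `c1cc(C(C)(C)C)ccc1/C=N/c1c(C(C)C)c[c:6]([O-:8])c(C)c1.[CH3:9][Br:4]>>[c:6]1([O:8][CH3:9])cc(c(/N=C/c2ccc(C(C)(C)C)cc2)cc1C)C(C)C.[Br-:4]`, what the transition state looks like and how high the barrier is.

On the substrate, O8 bears the formal negative charge and sits on the ring carbon C6. One ring neighbour of C6 carries a methyl group and the other carries a hydrogen. The isopropyl group stands one ring atom beyond that second neighbour, and the imine nitrogen is para to O8. The tert-butyl group sits on the second aryl ring, which is attached to the imine carbon. On the bromomethane, C9 carries three hydrogens and Br4.

In kind, the step is an SN2 attack on an alkyl halide by an aryloxide.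

As drawn, O8-C9 forms and C9-Br4 breaks. C6-O8 is drawn as a single bond on both sides.

How long are the two bonds at C9 in the transition state? The reactant side has C9-Br4 at 1.96 Å at the reactant end of the path, and the optimised saddle point has 2.02 Å for O8-C9 and 2.34 Å for C9-Br4 at the transition state. In the product, the calculation yields an O8-C9 distance of 1.43 Å at the product end of the path.

What do the bond orders say about the same structure? For these numbers, bond orders (Wiberg) and charges are from GFN2-xTB. The saddle point carries O8-C9 with a bond order of 0.34 in the transition state, beside C9-Br4 with a bond order of 0.57. What of the bond that joins O8 to the ring? That structure has C6-O8 with a bond order of 1.34.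

Which partner gives up charge, and which receives it? In the calculation, the substrate has given up charge at the transition state, and the bromomethane has taken up charge at the saddle point.

How high, then, is this step?

The source of both energies and geometries is a neural network potential, OrbMol v2. For the energy, barriers start from the two partners' complex, in gas-phase electronic energy, unless said otherwise. The calculation assigns the step a barrier that comes to 11.0 kcal/mol. The path was followed from a single initial conformer. The potential mimics ωB97M-V with def2-TZVPD.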